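Two bonds change in `COc1cccc(C[S@H+:2][SiH2-:6])c1>>COc1cccc(C[S:2][SiH3:6])c1`: S2-H2 breaks and Si6-H2 forms. As drawn, from left to right, this step is a shift of a hydrogen from sulfur to silicon in the Lewis adduct of a silylene with a single thiol molecule, the second half of the insertion into the S-H bond, computed in the gas phase. The left-hand structure, `COc1cccc(C[SH+:2][SiH2-:6])c1`, has S2 bonded to a methylene carbon, to Si6 and to H2, and S2 bears a formal positive charge; Si6 carries two further hydrogens and a formal negative charge. The right-hand structure, `COc1cccc(C[S:2][SiH3:6])c1`, has no formal charges: S2 keeps the methylene carbon and Si6 and has given up H2, and Si6 carries three hydrogens. The methylene carbon hangs on a benzene ring with a methoxy group in the meta position, and no bond of that ring or of the methoxy group changes in the drawing. H2 thus passes between two atoms that are bonded to one another on both sides as drawn.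

The saddle point between these two structures and the minima on both sides were optimised at B3LYP-D3(BJ)/def2-SVP in the gas phase. Every other level below is a single point on those structures. Several questions are open. How high is the barrier to this shift at the level of the geometry? What do the other levels give for the same saddle point? And how far from the first value does each of their values stand? Throughout, the level is B3LYP-D3(BJ)/def2-SVP in the gas phase, the energies are given in electronic energy and a barrier is counted from the reactant at its lowest located minimum, unless something else is named. For the passage of H2 from S2 to Si6, the calculation finds a barrier that comes to 15.7 kcal/mol in electronic energy above the reactant at its lowest located minimum at B3LYP-D3(BJ)/def2-SVP in the gas phase. The first single point on these structures yields a barrier that comes to 15.7 kcal/mol in electronic energy above the reactant at its lowest located minimum at B3LYP/def2-SVP//B3LYP-D3(BJ)/def2-SVP in the gas phase. A new basis set enters with the second single point, which gives a barrier that comes to 17.1 kcal/mol in electronic energy above the reactant at its lowest located minimum at M06-2X/6-311+G(d,p)//B3LYP-D3(BJ)/def2-SVP in the gas phase. The same basis set serves the third single point, which gives a barrier that comes to 17.3 kcal/mol in electronic energy above the reactant at its lowest located minimum at ωB97X-D/6-311+G(d,p)//B3LYP-D3(BJ)/def2-SVP in the gas phase.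

What of the step as a whole, from the charged structure to the neutral one? The optimised structures give a reaction energy of -44.1 kcal/mol in electronic energy between the reactant and the product, each at its lowest located minimum at B3LYP-D3(BJ)/def2-SVP in the gas phase. The first single point yields a reaction energy of -44.0 kcal/mol in electronic energy between the reactant and the product, each at its lowest located minimum at B3LYP/def2-SVP//B3LYP-D3(BJ)/def2-SVP in the gas phase. The second yields a reaction energy of -46.6 kcal/mol in electronic energy between the reactant and the product, each at its lowest located minimum at M06-2X/6-311+G(d,p)//B3LYP-D3(BJ)/def2-SVP in the gas phase, and the third yields a reaction energy of -47.1 kcal/mol in electronic energy between the reactant and the product, each at its lowest located minimum at ωB97X-D/6-311+G(d,p)//B3LYP-D3(BJ)/def2-SVP in the gas phase.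

How far does each barrier stand from that of the level of the geometry? The shifts come in the same sequence. Going from B3LYP-D3(BJ)/def2-SVP to B3LYP/def2-SVP//B3LYP-D3(BJ)/def2-SVP, in electronic energy in the gas phase, moves the barrier, counted from the reactant at its lowest located minimum, by 0.0 kcal/mol: the two values count as about the same. Next, going from B3LYP-D3(BJ)/def2-SVP to M06-2X/6-311+G(d,p)//B3LYP-D3(BJ)/def2-SVP, in electronic energy in the gas phase, raises the barrier, counted from the reactant at its lowest located minimum, by 1.4 kcal/mol. Finally, going from B3LYP-D3(BJ)/def2-SVP to ωB97X-D/6-311+G(d,p)//B3LYP-D3(BJ)/def2-SVP, in electronic energy in the gas phase, raises the barrier, counted from the reactant at its lowest located minimum, by 1.6 kcal/mol.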